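`[CH2:6]1[C@H:5]([CH2:7][N:2](C(=O)[C@H]2CCCO2)[C@H:8]([CH2:4]1)[CH3:1])[c:3]1n2c(c(-c3c(F)cc(C(Nc4nccc(c4)C(F)(F)F)=O)cc3)n1)c(N)ncc2`

The part that moves is the saturated nitrogen ring C8-C4-C6-C5-C7-N2 of this molecule: `[CH2:6]1[C@H:5]([CH2:7][N:2](C(=O)[C@H]2CCCO2)[C@H:8]([CH2:4]1)[CH3:1])[c:3]1n2c(c(-c3c(F)cc(C(Nc4nccc(c4)C(F)(F)F)=O)cc3)n1)c(N)ncc2`. The step is a piperidine ring passing out of its chair. No bond forms or breaks along the way, and start and end are drawn alike. The origin of energies and geometries is a neural network potential named OrbMol v2. The ring carries three attachments, and each one rides on the moving atoms. C8 bears the methyl group C1 and is bonded to N2. N2 is an amide nitrogen: its carbonyl carbon holds a saturated oxygen ring, and N2 itself lies between C8 and C7. C5 bears C3, a carbon of an imidazole ring fused to a pyrazine ring. That pyrazine ring carries an amino group, and the imidazole ring holds a fluorinated benzene ring, which leads through an amide to a pyridine ring with a trifluoromethyl group. C4, C6 and C7 are plain methylene groups, and C5 and C8 are the two stereocentres of the ring.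

The drawing leaves several matters open. Which way do C1 and C3 point from the ring at the start? What shape does the ring reach at the end? Does N2 stay planar during the motion? How far does the pucker of the ring change? What does the step cost, and does the final form lie above the start?

In the chair, C1 on C8 is axial and C3 on C5 is equatorial. The path starts from this chair, which need not be the lower one. A chair stands at the start and a boat-like form at the end. The angle sum at N2 goes from about 360° in the chair to 360° at the top and to about 360° in the boat-like form. The total pucker of the ring moves from 0.56 Å through 0.54 Å at the top to 0.76 Å.

Energies are gas-phase electronic energy, measured from the starting form, if nothing else is said. The ring passes over a 9.1 kcal/mol barrier in electronic energy. The barrier rests on one starting conformer. Thermal terms give the step a free energy barrier of 9.4 kcal/mol at 298 K (low modes after Grimme). The potential aims to copy ωB97M-V/def2-TZVPD. Counted from the start, the final form is 2.1 kcal/mol higher in electronic energy. The free energy of the step at 298 K comes to 2.0 kcal/mol. The ring also faces a return barrier of 7.0 kcal/mol in electronic energy. This is the first leg of a ring inversion; the way on to the other chair was not computed.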